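In `CC(C)(C1CCC1)[c:5]1[n:9][s:3][c:7](=O)[o:6]1>>CC(C)(C1CCC1)[C:5]#[N+:9][S-:3].O=[C:7]=[O:6]`, the ring carbon C5 carries one substituent, a carbon that bears two methyl groups and a cyclobutyl group, while C7, the other ring carbon, carries an exocyclic carbonyl oxygen. The step drawn here, read from left to right, is a loss of carbon dioxide from a 1,3,4-oxathiazol-2-one to a nitrile sulfide.

The reactant is a neutral heterocycle. Its ring has five members. Read from C5, the ring runs through N9, S3, C7 and O6, and O6 closes back onto C5. The product side holds two separate molecules. One is the nitrile sulfide, an open chain that runs from the alkyl substituent through C5 and N9 to S3, where S3 is bonded to N9 alone. In this chain N9 carries a formal positive charge and S3 a formal negative charge. The other molecule is carbon dioxide, in which C7 is bonded to O6 and to the former carbonyl oxygen. C5-O6 and S3-C7 break, and the two fragments separate. The product side has no bond between atoms that stand unbonded in the reactant. C7-O6 rises to a double bond. C5-N9 is drawn as a triple bond on the product side.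

The comparison is of electronic energies in the gas phase; the geometries come from B3LYP-D3(BJ)/def2-SVP and stay the same at both levels; a reaction energy is the difference between the separate, relaxed molecules of the two sides. At B3LYP/def2-SVP this step's reaction energy is 9.1 kcal/mol; at B3LYP-D3(BJ)/def2-SVP it is 14.6 kcal/mol: the reaction energy shifts by +5.5 kcal/mol. Among the 261 steps counted for this class, the shift has a median of +4.8 kcal/mol, eight of ten from +4.5 kcal/mol to +5.3 kcal/mol; this step is among those counted and lies over that span. Given a further step of the class, add 4.8 kcal/mol to its reaction energy at B3LYP/def2-SVP to estimate the one at B3LYP-D3(BJ)/def2-SVP, allowing 0.5 kcal/mol, as far as that span reaches from the median; that margin is on the change of level alone. On this step: 9.1 kcal/mol plus 4.8 kcal/mol gives 13.9 kcal/mol, against 14.6 kcal/mol at B3LYP-D3(BJ)/def2-SVP; the difference, 0.7 kcal/mol, is outside the margin.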